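`O=[N+]([O-])c1cccc([CH:3]=[O+:4][BH3-:5])c1`

A: H5-C3 has to form and B5-H5 has to break. The reaction as drawn is `O=[N+]([O-])c1cccc([CH:3]=[O+:4][BH3-:5])c1>>O=[N+]([O-])c1cccc([CH2:3][O:4][BH2:5])c1`.

B: What does the left side hold around those atoms?

A: C3 stands on a benzene ring, carries one hydrogen of its own and is double-bonded to O4. The ring has a nitro group meta to C3. O4 carries a formal plus charge and is bonded to B5. B5 carries a formal minus charge and three hydrogens, and H5 is one of them.

B: And the right side?

A: The former H5 stands on C3, which now carries two hydrogens. C3-O4 drops to a single bond. B5 has two hydrogens and is still bonded to O4. The formal charges on O4 and B5 are gone, and the nitro group is drawn alike on both sides.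

B: B5 and C3 are both bonded to O4, so H5 passes from one neighbour of O4 to the other. What is the step called?

A: The step drawn here, read from left to right, is a hydride shift from boron to carbon in the Lewis adduct of a borane and a carbonyl compound.

B: What stays open?

A: Two things: where the transition state lies on the path, and how high it stands.

B: On what terms do we read the path?

A: Bond orders are Wiberg bond orders in the IAO basis. What follows is electronic energy at B3LYP-D3(BJ)/def2-SVP in the gas phase wherever nothing else is named, with each barrier counted from the minimum at the reactant end of the path. The path runs in one stage.

B: Take H5 with its two partners, B5 and C3. What do B5-H5 and H5-C3 show at the start of the stretch?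

A: In the calculation, at 1% of the stretch of the path in which the bonds change the electronic energy at B3LYP-D3(BJ)/def2-SVP in the gas phase is 14.9 kcal/mol above the minimum at the reactant end of the path, with H5-C3 at 2.18 Å (bond order 0.04), B5-H5 at 1.23 Å (0.91).

B: Where does the transition state lie?

A: On the computed path, the transition state lies at 15% of the stretch of the path in which the bonds change. As for its character, the two forming and breaking bonds have made 11% of their change in bond order at the transition state, on average: by that measure (under 40% early, over 60% late) it is early; where it lies on the way, in per cent of the stretch, is another measure.

B: How high does it stand?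

A: The calculation puts the climb at a barrier of 15.2 kcal/mol in electronic energy above the minimum at the reactant end of the path at B3LYP-D3(BJ)/def2-SVP in the gas phase. Beside it stands a barrier of 13.2 kcal/mol in electronic energy above the minimum at the reactant end of the path at ωB97M-V/def2-TZVP//B3LYP-D3(BJ)/def2-SVP in the gas phase.

B: What do H5-C3 and B5-H5 show past the transition state?

A: Next, the calculation finds that at 48% of the stretch of the path in which the bonds change the electronic energy at B3LYP-D3(BJ)/def2-SVP in the gas phase is 6.0 kcal/mol above the minimum at the reactant end of the path, with H5-C3 at 1.41 Å (bond order 0.46), B5-H5 at 1.39 Å (0.41). The point at 48% of that stretch is not the path's end: its energy stands 40.2 kcal/mol above the minimum at the product end of the path. The step carries a reaction energy in electronic energy between the minima at the two ends of the path at B3LYP-D3(BJ)/def2-SVP in the gas phase that comes to -34.2 kcal/mol.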